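Question: for the rearrangement `[H]/N=[C:4](\[C:8](NO)=[O:7])[CH3:5]>>[H]/N=[C:4]1\[O:7][C:8]1(NO)[CH3:5]`, what would a reader of the structures alone forecast for the barrier, for the lengths of the changing bonds and for the look of the transition state, and what does the calculation give?

The forecaster thought at once of a methyl shift joined to a ring closure. It pictured the methyl carbon going over from the imine carbon to the carbonyl carbon, and it pictured the carbonyl oxygen folding back onto the imine carbon. The forecaster reasoned that giving up a strong carbon-carbon bond should be costly. It reasoned that building a small ring with an exocyclic imine double bond should be costly as well. The product was therefore expected to lie above the reactant in energy. The forecaster argued that no cationic centre and no good leaving group would assist the shift, and it concluded that the barrier should be very high. The groups on the reacting atoms were expected to give only slight help. The forecaster thought that the hydroxylamino group might support positive character on the carbonyl carbon, and it thought that the imine nitrogen might take up some electron density left by the methyl group. The forecaster judged that neither effect would change the barrier substantially. From the expected energy of the product the forecaster inferred that the transition state should be late. The methyl carbon was pictured as a bridge with partial bonds to both carbons, and it was expected to stand closer to its new partner than to its old one.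

Now the structures as drawn. In the reactant `[H]/N=[C:4](\[C:8](NO)=[O:7])[CH3:5]` the methyl carbon C5 sits on the imine carbon C4, and C4 is bonded to the carbonyl carbon C8, which carries O7 and the hydroxylamino group. In the product `[H]/N=[C:4]1\[O:7][C:8]1(NO)[CH3:5]` the atoms C4, O7 and C8 make a ring of three, and the methyl group sits on C8. Between the two pictures C5-C8 forms, C4-O7 forms and C5-C4 breaks. At the transition state the reacting atoms C4, C5, C8 and O7 form a ring of four atoms.

Bond orders (Wiberg, IAO basis) and IAO charges are ours, at B3LYP-D3(BJ)/def2-SVP on the geometries of the RGD1 data set. The saddle point and the energies are that set's own: electronic energies at B3LYP-D3/TZVP in the gas phase, each side as the set optimised it. The set assigned the saddle point to this reaction with a trained classifier, and it reports no path followed from it at a DFT level.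

The geometry of the saddle point comes next, beginning with the new bond of the methyl carbon. The optimised structure has C5-C8 at 1.82 Å at the transition state. The forecast of 1.95 Å for C5-C8 was 0.13 Å too long, which counts as a hit. The old bond of the methyl carbon appears there as C5-C4 at 2.14 Å. On this second distance: the forecast of 2.10 Å for C5-C4 was 0.04 Å too short, which counts as a hit. The closing contact of the ring is found as C4-O7 at 2.34 Å.

How far has each bond come in bond order? For the methyl carbon, C5-C8 stands at 52% of its change in bond order, and C5-C4 stands at 69% of its change in bond order. For the ring closure, C4-O7 stands at 16% of its change in bond order. C5-C8 is further along than C4-O7 at the transition state, and at the transition state, C5-C4 is further along than C4-O7. The carbonyl bond shows a bond order of 1.43 for C8-O7 at the transition state. Over the whole set, on average the three forming and breaking bonds stand at 46% of their change in bond order. The blind forecast that the transition state would be late does not hold: this is a central transition state.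

The energies remain. Between the two sides the calculation finds a reaction energy of 39.1 kcal/mol. The way back has a reverse barrier of 46.9 kcal/mol above the product. In the forward direction the saddle point stands at a barrier of 86.0 kcal/mol above the reactant. As to that height, the blind forecast of 60.0 kcal/mol for the barrier was 26.0 kcal/mol too low.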